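Let us put the reactant on the board, `C[C@@H:8](c1cc(F)cc(F)c1)/[CH:9]=[CH:5]\[CH:4]=[CH2:3]`, and read what sits around the reacting atoms. C8 is a saturated carbon that carries four things: a methyl group, a difluorophenyl ring, the hydrogen H8 and the alkene carbon C9. From C9 the chain runs through C5 and C4 to the terminal methylene carbon C3. The double bond between C9 and C5 is drawn cis.

Now the product, `C/[C:8](c1cc(F)cc(F)c1)=[CH:9]/[CH:5]=[CH:4]\[CH3:3]`. H8 has left C8 and sits on C3, which has become a methyl group. H8-C8 breaks and H8-C3 forms. The chain between them is redrawn as well. C8-C9 rises to a double bond and C9-C5 drops to a single bond. C5-C4 rises to a double bond and C4-C3 drops to a single bond. The new double bond at C8 is joined directly to the ring.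

What would one expect from the drawings alone? The forecaster pictured the hydrogen and the five carbons as one cyclic array, and it thought that the hydrogen would pass from one end to the other in a single concerted event. The forecaster argued that the cis double bond would already bring the two ends near each other. The breaking bond was thought to be weakened by the ring, the alkene and the methyl group on its carbon, so the barrier should come out below that of an unsubstituted pentadiene. The fluorine atoms were expected to matter only marginally. The forecaster reasoned that shifts of this kind should be synchronous, with the hydrogen roughly midway at the top. Its guesses were therefore that the two bonds to hydrogen would change together, that the transition state would be central, and that the path would have one stage.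

Before we walk the path we fix our conventions. For the energies, what follows is electronic energy at B3LYP-D3(BJ)/def2-SVP in the gas phase wherever nothing else is named, with each barrier counted from the minimum at the reactant end of the path. For the rest, the charges are IAO charges and the bond orders are of Wiberg's kind, in the IAO basis.

We begin on the reactant side and look at where H8 stands between its two carbons: at 24% of the stretch of the path in which the bonds change the electronic energy at B3LYP-D3(BJ)/def2-SVP in the gas phase is 18.6 kcal/mol above the minimum at the reactant end of the path, with H8-C3 at 1.85 Å (bond order 0.10), H8-C8 at 1.13 Å (0.81).

Next we ask where the top of the path lies. In the calculation the transition state lies at 52% of the stretch of the path in which the bonds change, and H8-C8 and H8-C3 are about equally far along at the transition state. On the position of the saddle point, the blind forecast that the transition state would be central holds: judged by how far the bond changes have come, the transition state is central.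

How high is it? The path's own summit gives a barrier in electronic energy above the minimum at the reactant end of the path at B3LYP-D3(BJ)/def2-SVP in the gas phase that comes to 30.8 kcal/mol. On the same geometries the second level gives a barrier in electronic energy above the minimum at the reactant end of the path at ωB97M-V/def2-TZVP//B3LYP-D3(BJ)/def2-SVP in the gas phase that comes to 35.8 kcal/mol. The blind forecast of 32.0 kcal/mol for the barrier in electronic energy above the minimum at the reactant end of the path at B3LYP-D3(BJ)/def2-SVP in the gas phase lies 1.2 kcal/mol over the calculated value and counts as a hit.

Then the sequence of the two bonds to hydrogen. H8-C8 reaches half of its change at 51% of the stretch of the path in which the bonds change, and H8-C3 reaches half of its change at 53% of that stretch. The blind forecast that the two bonds would change together along the path holds: along the path H8-C8 and H8-C3 change together.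

As for the shape of the profile, the forecast that the path would run in one stage holds: the path has a single stage.

We finish on the product side, again with our eyes on H8 and its two carbons: at 96% of the stretch of the path in which the bonds change the electronic energy at B3LYP-D3(BJ)/def2-SVP in the gas phase is 12.3 kcal/mol above the minimum at the reactant end of the path, with H8-C3 at 1.11 Å (bond order 0.90), H8-C8 at 2.04 Å (0.05).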